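`COC(OC)/[CH:3]=[S+:9]/[O-:2].C[C:1]#[C:8]Br>>COC(OC)[C@H:3]1[S:9][O:2][C:8](Br)=[C:1]1C`

`Fc1ccc(/[CH:3]=[S+:9]/[O-:2])cc1.C[C:1]#[C:8]Br>>C[C:1]1=[C:8](Br)[O:2][S:9][C@H:3]1c1ccc(F)cc1`

Each of the two reactions drawn here, read from left to right, is a 1,3-dipolar cycloaddition of a sulfine (a thiocarbonyl oxide) to an alkyne.

One group changes from the dimethoxymethyl member to the 4-fluorophenyl member: the substituent on C3. In the dimethoxymethyl member, C3 carries a carbon that holds two methoxy groups and a hydrogen. In the 4-fluorophenyl member, C3 carries a benzene ring with a fluorine para to the point of attachment. Either way the group sits directly on C3, an atom that gains a bond. Each sulfine is a chain of three atoms, C3, S9 and O2: C3 is double-bonded to S9, S9 has a formal plus charge and O2 a formal minus charge. The partner is the same alkyne in both members, with a methyl group on C1 and a bromine on C8. Two bonds form, C3-C1 and O2-C8, so the ends of the chain close onto the two alkyne carbons. C3-S9 drops to a single bond and C1-C8 drops to a double bond. Each product is an uncharged five-membered ring running C3, S9, O2, C8, C1. In it, C8 bears the bromine, C1 the methyl group, and C3 a hydrogen and the changed group.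

Electronic energy and the gas phase hold for every barrier here; two barriers that lie 1.0 kcal/mol or less apart count as too close to call; a barrier means, for both members, the height above the separated molecules; no structure is optimised anew for either level: the geometries are those of B3LYP-D3(BJ)/def2-SVP. At B3LYP-D3(BJ)/def2-SVP the calculation gives 13.6 kcal/mol for the dimethoxymethyl member and 11.6 kcal/mol for the 4-fluorophenyl member: the 4-fluorophenyl member has the lower one, by 2.0 kcal/mol. For the dimethoxymethyl member the barrier at B3LYP-D3(BJ)/def2-TZVP is 20.9 kcal/mol, for the 4-fluorophenyl member it is 18.3 kcal/mol: the two lie 2.6 kcal/mol apart, and the 4-fluorophenyl member has the lower barrier. Between B3LYP-D3(BJ)/def2-SVP and B3LYP-D3(BJ)/def2-TZVP the two barriers move by +7.3 kcal/mol (the dimethoxymethyl member) and +6.7 kcal/mol (the 4-fluorophenyl member); with its sign, as the 4-fluorophenyl member's barrier less the dimethoxymethyl member's, the gap reads -2.0 kcal/mol and then -2.6 kcal/mol: a move of 0.6 kcal/mol. For the 562 pairs counted in this class, which 457 reactions make up, the median size of a barrier's move is 8.1 kcal/mol, that of a gap's move 0.6 kcal/mol; 1.0 kcal/mol or less holds for eight of ten gaps; 276 of the pairs have a gap that is called at B3LYP-D3(BJ)/def2-SVP: at B3LYP-D3(BJ)/def2-TZVP the order is kept in 217 of these, turned round in none and too close to call in 59; this pair is one of those counted. For a further pair of this class, what the gap is at B3LYP-D3(BJ)/def2-SVP serves as the estimate at B3LYP-D3(BJ)/def2-TZVP, and 1.0 kcal/mol is what eight of ten keep within; against a gap's 0.6 kcal/mol, a barrier's own median move is 8.1 kcal/mol: twice as much or more; the 1.0 kcal/mol comes from the spread of the gaps' moves and holds nothing of the error of either level. Here the gap moves by 0.6 kcal/mol and so lies within the 1.0 kcal/mol that eight of ten keep; the pair's order holds: the 4-fluorophenyl member has the lower barrier at B3LYP-D3(BJ)/def2-SVP and at B3LYP-D3(BJ)/def2-TZVP.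

How often such an estimate holds was counted on some computed cases of the class; for further cases it may hold less often.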